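`c1cc([C:4](c2ccoc2)=[O+:2][O-:1])co1.[OH2:5]`

Two furan rings sit on C4 in the step as drawn, `c1cc([C:4](c2ccoc2)=[O+:2][O-:1])co1.[OH2:5]>>c1cc([C:4](c2ccoc2)([O:2][OH:1])[OH:5])co1`. C4 also carries O2, which bears the formal positive charge, and O2 carries O1, which bears the formal negative charge. The other molecule is water: O5 with its two hydrogens, H5 among them.

As drawn, from left to right, this step is an addition of the O-H bond of a single water or alcohol molecule across a carbonyl oxide, computed in the gas phase.

Partner A is `[O-:1][O+:2]=[C:4](c1ccoc1)c1ccoc1`, which bears O1, O2 and C4, and partner B is `[OH2:5]`, which bears H5 and O5.

Which bonds have to change? Two bonds have to form, C4-O5 and O1-H5, and O5-H5 has to break. C4-O2 drops to a single bond. In the product, C4 holds both furan rings, O2 and the new hydroxyl group at O5. Do these changes share one passage, or is there a stop on the way? The path has a single stage.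

How long are the three bonds at the saddle point? The optimised structure has C4-O5 at 2.02 Å and O1-H5 at 1.32 Å and O5-H5 at 1.15 Å at the transition state. The ends of the path have O5-H5 measuring 0.98 Å at the reactant end of the path and C4-O5 measuring 1.42 Å at the product end of the path.

How far has each bond come? To answer this, the bonds need a common measure: the charges are IAO charges and the bond orders are of Wiberg's kind, in the IAO basis, at B3LYP-D3(BJ)/def2-SVP. Bond by bond, C4-O5 has covered 35% of the way to its product bond order at the transition state, O1-H5 has covered 37% of the way to its product bond order and O5-H5 has covered 35% of the way to its product bond order.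

Does the hydrogen leave O5 and reach O1 in one motion? Along the path O1-H5 and O5-H5 change together, and O1-H5 and O5-H5 are about equally far along at the transition state.

Where does the saddle point lie between the two ends? The three forming and breaking bonds have made 36% of their change in bond order on average at the transition state, and the saddle point is early.

Does either partner hand electrons to the other on the way there? The partners carry a net charge of -0.02 e on partner A at the transition state and a net charge of 0.02 e on partner B at the transition state.

How high is the pass? Unless something else is named, barriers are counted from the separated molecules and given in free energy (low modes after Grimme, 1 atm), in the gas phase, at ωB97M-V/def2-TZVP//B3LYP-D3(BJ)/def2-SVP. The calculation gives a barrier of 14.5 kcal/mol at ωB97M-V/def2-TZVP//B3LYP-D3(BJ)/def2-SVP in the gas phase, in free energy (low modes after Grimme, 1 atm), above the separated molecules.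

What does it cost to bend each partner into its shape at the saddle point? The electronic distortion energy of partner A at B3LYP-D3(BJ)/def2-SVP in the gas phase, 20.5 kcal/mol, is larger than that of partner B, 13.6 kcal/mol. Against that stands an electronic interaction energy of -33.3 kcal/mol between the two distorted partners at the transition state at B3LYP-D3(BJ)/def2-SVP in the gas phase.

Where does the step end? It closes with a reaction energy of -22.5 kcal/mol at ωB97M-V/def2-TZVP//B3LYP-D3(BJ)/def2-SVP in the gas phase, in free energy (low modes after Grimme, 1 atm), between the separate, relaxed molecules of the two sides.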